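The bonds to be made and broken involve hydrogens on named atoms in the reaction as drawn: `CN1[CH2:9][C:6](c2ccc(C#N)cc2)=[C:5](C)[CH2:7]1>>Cn1[cH:9][c:6](-c2ccc(C#N)cc2)[c:5](C)[cH:7]1.[H][H]`. As drawn, from left to right, this step is a loss of dihydrogen from a five-membered ring (a 1,4-elimination across the ring).

What is the reactant? It is a dihydropyrrole, a five-membered ring of one nitrogen and four carbons. Going round the ring from the nitrogen, the atoms are C9, C6, C5 and C7, and C7 is bonded back to the nitrogen. The nitrogen bears a methyl group and carries no formal charge. The one double bond of the ring is C6-C5.

What sits on the two alkene carbons? C6 bears a phenyl ring with a cyano group at its para position. C5 bears a methyl group.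

Which atoms carry the reacting hydrogens? C9 and C7 are the two methylene carbons of the ring, and each is bonded to the nitrogen. C9 bears H9 and one other hydrogen, and its carbon neighbour is C6, the carbon with the aryl ring. C7 bears H7 and one other hydrogen, and its carbon neighbour is C5, the carbon with the methyl group. The two methylene ends of the ring therefore differ in their neighbours.

Which bonds to hydrogen change? H9-C9 breaks and C7-H7 breaks. H9-H7 forms, and this bond is the whole of the small product, a molecule of dihydrogen. No bond of the ring breaks.

What happens within the ring? C9-C6 rises to a double bond. C5-C7 rises to a double bond. C6-C5 drops to a single bond.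

What is new in the large product? It is a pyrrole, and C9 and C7 now bear one hydrogen each.

Counted from the reactant at its lowest located minimum; in this class one molecule passes through the saddle point; all at B3LYP-D3(BJ)/def2-SVP, geometries and harmonic frequencies too, as an ideal gas at 298.15 K and 1 atm. The Gibbs free energy of activation is the electronic barrier plus the changes in zero-point energy and thermal enthalpy, plus the entropy term, which is minus the temperature times the change in entropy. 45.4 kcal/mol in electronic energy, 41.3 kcal/mol in free energy: a correction of -4.1 kcal/mol. Four in five of 159 counted reactions of the class show a correction from -4.8 kcal/mol to -3.7 kcal/mol, median -4.1 kcal/mol; here it lies inside that range. For a further reaction of the class: its electronic barrier less 4.1 kcal/mol, margin 0.7 kcal/mol: enough in at least four of five counted reactions. Here: 45.4 kcal/mol less 4.1 kcal/mol leaves 41.3 kcal/mol, against 41.3 kcal/mol computed: 0.0 kcal/mol apart, inside the margin.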